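`c1cccc2[C@@H:5](N(CCc12)C(c1ccc(cc1)Cl)=O)[C:7]([NH:4][c:1]1[cH:2]cccc1O)=[O:3]`

The rings come first. A benzene ring is fused to a saturated ring that contains a nitrogen. That nitrogen carries a benzoyl group, and its phenyl ring has a chlorine opposite the carbonyl. The saturated ring also holds C5, which sits between that nitrogen and the fused benzene. C5 carries the amide carbonyl carbon C7. A third aromatic ring, a phenol, hangs from N4 through C1, with its hydroxyl on the carbon next to C1. Here is the molecule: `c1cccc2[C@@H:5](N(CCc12)C(c1ccc(cc1)Cl)=O)[C:7]([NH:4][c:1]1[cH:2]cccc1O)=[O:3]`. The moving part is C7-N4. The step is a turn about the carbon-nitrogen bond in an N-aryl amide. I look at what rides on each end. C5 and O3 sit on the carbonyl end, while C1 and H4 sit on the nitrogen end. Both energies and geometries were computed with OrbMol v2 (a neural network potential). The forecast comes first, made from the drawing alone.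

The forecaster saw a secondary amide bond carrying an aryl group, in the usual arrangement, and reasoned that turning it would break the donation of the nitrogen lone pair into the carbonyl. The ring competed for that lone pair, so the forecaster started below the cost of an ordinary secondary amide. The ortho hydroxyl pushed the figure back up: it could reach O3 and donate a hydrogen bond in the start geometry, and that bond was lost on twisting, though the freed lone pair of a pyramidal nitrogen might win part of it back at the saddle point. The crowded stereocentre C5 added strain as the aryl group swung towards it, and H4 might lose a contact with the neighbouring benzoyl carbonyl. The forecaster settled on a figure somewhat above the starting one, and pictured a pyramidal nitrogen and an axis that had become essentially a single bond.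

Now I open the calculation. I take the geometry in order. C1 and H4 trade places: C1 is on the side of O3 before the turn, H4 after the turn. At the transition state C1 and H4 straddle the carbonyl plane and lean toward O3. I follow the torsions. The torsion O3-C7-N4-H4 reads 63° in the transition structure, against about 180° before the turn and about 10° after the turn. At the transition state the dihedral angle O3-C7-N4-C1 comes to -66°; it is about 0° before the turn and about -175° after the turn. I want lengths now. Before the turn C7-N4 is 1.36 Å, at the saddle point 1.44 Å, after the turn 1.36 Å. For the axis at the transition state the guess, 1.44 Å, equals what was computed. I keep reading outward. The sum of the three bond angles at N4 moves from 360° through about 340° in the transition structure to 360°. Before the turn C7-O3 is 1.21 Å, at the saddle point 1.20 Å, after the turn 1.21 Å. C7-C5 is 1.55 Å before the turn, 1.53 Å at the saddle point and 1.54 Å after the turn. I look at the far side. The departure from flat about N4-C1 runs from about 5° before the turn to about 35° in the transition structure and to about 55° after the turn. The group joined through N4-C1 turns as well. The potential aims to copy ωB97M-V in def2-TZVPD. Now the energy. Barriers count from the starting minimum, in gas-phase electronic energy. The turn takes a climb of 14.6 kcal/mol to the saddle point. The path started from one starting conformer. For the barrier the forecast stood at 19.0 kcal/mol, 4.4 kcal/mol too high. End minus start comes to 0.9 kcal/mol, and the two count as level. Only one of the two ways over the top was computed.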